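Let me begin with what the forecaster had. It could see the structures, the bonds that change, the level, the medium and the question. It could see no number of the calculation. So I do the same and write the step down as drawn: `C(C)[N:6](Cc1c[nH]c2ccc(cc12)F)CC.c1(ccc(cc1)F)[CH2:8][Br:3]>>[nH]1c2ccc(cc2c(C[N+:6](CC)(CC)[CH2:8]c2ccc(F)cc2)c1)F.[Br-:3]`. The change drawn is an SN2 attack on an alkyl halide by a tertiary amine.

I read the drawing. N6 is a neutral nitrogen with three carbon groups on it: two ethyl groups and a methylene group joined to the fused ring system. C8 is a methylene carbon between Br3 and a benzene ring with a para fluorine. N6-C8 forms. C8-Br3 breaks. The products are a cation with the positive charge on N6 and a bromide anion.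

Now the forecaster's reasoning. The forecaster pictured the lone pair of N6 attacking C8 from the back. It expected bromide to leave in that same act. It reasoned that two neutral molecules would give a cation and an anion. It argued that only the Coulomb attraction inside the ion pair would offset that cost. It thought the benzylic position would help through conjugation of the ring with C8. It judged that the para fluorine would have little net effect. It expected the three groups on N6 to raise the barrier somewhat. The forecaster expected C8-Br3 to be strongly stretched at the saddle point. It expected N6-C8 to be fairly advanced there, though short of its final length. It pictured a slightly loose arrangement around C8.

I turn to the calculation. Energies and geometries stem from the neural network potential OrbMol v2. The measure is gas-phase electronic energy, from the two partners' complex, unless noted.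

What does the step cost? The computation gives a barrier that comes to 26.6 kcal/mol. The blind forecast of 20.0 kcal/mol for the barrier came out 6.6 kcal/mol too low. One starting conformer lies behind the barrier.

Next, the bonds. Bond orders (Wiberg) and charges are those of GFN2-xTB. How far has each bond changed at the transition state? I find N6-C8 with a bond order of 0.37 in the transition state and C8-Br3 with a bond order of 0.43. What is the geometry around C8? The computed structure shows an angle N6-C8-Br3 of 158° at the saddle point.

I take the breaking bond now. The reactant has C8-Br3 of length 1.96 Å at the start of the path. The saddle point has C8-Br3 of length 2.62 Å in the transition structure. The forecast of 2.60 Å for C8-Br3 proved 0.02 Å too short.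

One bond remains. The product has N6-C8 of length 1.53 Å at the end of the path. The saddle point shows N6-C8 of length 2.00 Å in the transition state. The guess of 2.05 Å for N6-C8 lay 0.05 Å too long. The potential approximates ωB97M-V with def2-TZVPD.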